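`C1CCC([C:10]([CH:2]=[C:3]=[O:1])=[O:6])C1.C[C:7]#[CH:8]>>C[c:7]1[c:3](=[O:1])[cH:2][c:10](C2CCCC2)[o:6][cH:8]1`

`Br[C:10]([CH:2]=[C:3]=[O:1])=[O:6].C[C:7]#[CH:8]>>C[c:7]1[c:3](=[O:1])[cH:2][c:10](Br)[o:6][cH:8]1`

Taken from left to right as drawn, each of the two reactions is a [4+2] cycloaddition of an alpha-oxoketene with an alkyne to a 4H-pyran-4-one.

The cyclopentyl member and the bromo member share the same alkyne, propyne, with its methyl group on C7 and its hydrogen on C8. Their other left-hand partners share one chain: the ketene unit O1, C3, C2, joined through C2 to the carbonyl carbon C10, which bears O6. The right-hand side of each reaction is one molecule with a six-membered ring. Its ring atoms run C7, C3, C2, C10, O6, C8, and back to C7, with O1 as a carbonyl oxygen on C3. The new bonds are O6-C8 and C3-C7, and no bond is gone altogether. Among the bonds already there, C10-C2 rises to a double bond, O6-C10 drops to a single bond, C2-C3 drops to a single bond, and C8-C7 drops to a double bond. The one group that changes sits on C10: a cyclopentyl ring, bound through one of its carbons, in the cyclopentyl member, and a bromine atom in the bromo member. It stands on C10 on both sides, so it sits on an atom whose bonds change. C10 is in neither new bond: its neighbour O6 is in O6-C8, and its neighbour C2 lies next to C3 of C3-C7.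

Reactants and products keep the structures optimised at B3LYP-D3(BJ)/def2-SVP, at whichever level their energy is computed; reaction energies are ranked with their signs, the more negative being the lower, and not ranked at 1.0 kcal/mol or less apart; only the level changes; the reaction energies stay electronic and in the gas phase; both reaction energies are defined alike: the difference between the separate, relaxed molecules of the two sides, with the left-hand side subtracted.

For the reaction energy at B3LYP/def2-SVP the calculation returns -57.2 kcal/mol for the cyclopentyl member and -44.4 kcal/mol for the bromo member; the two differ by 12.8 kcal/mol, with the cyclopentyl member the lower.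

The cyclopentyl member has a reaction energy of -62.3 kcal/mol at B3LYP-D3(BJ)/def2-SVP, the bromo member one of -50.0 kcal/mol; the two differ by 12.3 kcal/mol, with the cyclopentyl member the lower.

The bromo member's reaction energy less the cyclopentyl member's equals the energy of an exchange on paper, in which the bromo member's reaction runs forwards and the cyclopentyl member's backwards.

As the level changes, the cyclopentyl member's reaction energy shifts by -5.1 kcal/mol, the bromo member's by -5.6 kcal/mol; that takes the difference from +12.8 kcal/mol to +12.3 kcal/mol: a change of 0.5 kcal/mol.

For 335 counted pairs from 231 reactions of the class, the median sizes are 6.0 kcal/mol for the shift of a reaction energy and 0.3 kcal/mol for the change of a difference; in eight pairs out of ten the change stays at 0.9 kcal/mol or less; for the 229 pairs that can be ranked at B3LYP/def2-SVP, the ranking at B3LYP-D3(BJ)/def2-SVP is the same in 213, reversed in none and too close to call in 16; this pair was itself counted for the class.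

If a pair is a new one of this class, take the difference at B3LYP-D3(BJ)/def2-SVP to be its value at B3LYP/def2-SVP: within 0.9 kcal/mol of that value eight times out of ten; the lower member stays the lower in 213 of 229 pairs that can be ranked; one reaction energy alone shifts by 6.0 kcal/mol in the median, at least double the 0.3 kcal/mol of a difference; the 0.9 kcal/mol reflects how the differences scatter, not how accurate either level is.

For this pair the rule is off by 0.5 kcal/mol, a miss within the 0.9 kcal/mol that covers eight pairs in ten; at B3LYP/def2-SVP as at B3LYP-D3(BJ)/def2-SVP, the lower reaction energy belongs to the cyclopentyl member.

How often such an estimate holds was counted on some computed cases of the class; for further cases it may hold less often.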